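`C[C@@:4]1([CH:6]=O)[CH:5]=[CH:9][CH:3]=[C:1]1Cl>>C[C:4]1=[C:1](Cl)[CH:3]=[CH:9][C@H:5]1[CH:6]=O`

`C[C@:4]1([CH:6]=O)[CH:5]=[CH:9][CH:3]=[C:1]1c1ccoc1>>C[C:4]1=[C:1](c2ccoc2)[CH:3]=[CH:9][C@@H:5]1[CH:6]=O`

As drawn, from left to right, either reaction is a [1,5]-sigmatropic shift of an acyl group around a cyclopentadiene ring.

Both reactions share one skeleton: a cyclopentadiene ring of five carbons that bears a methyl group, a formyl group and one further group. Going round the ring, the atoms are C4, C5, C9, C3 and C1. C4 is the saturated ring carbon and holds the methyl group and the formyl group, whose carbon is C6; C5 carries a hydrogen. In both reactions C6-C5 forms and C6-C4 breaks, so the formyl group passes from C4 to its ring neighbour C5. Within the ring, C4-C1 rises to a double bond and C9-C3 rises to a double bond, while C5-C9 drops to a single bond and C3-C1 drops to a single bond. The one group that differs sits on C1: a chlorine atom in the chloro member, a furan ring in the 3-furyl member. C1 is an end of neither the forming nor the breaking bond; it is bonded to C4, the atom that gives up the formyl group, and stands two ring bonds from C5. Each product is again a cyclopentadiene, with C5 as its saturated ring carbon, bearing the hydrogen and the formyl group, while the methyl group stays on C4 and the chlorine atom or the furan ring stays on C1.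

The barriers are given in electronic energy, all of them at B3LYP-D3(BJ)/def2-SVP; the geometries come from the gas phase for both media; the two barriers have the same kind of zero: the reactant at its lowest located minimum; which barrier is the lower is said only for gaps over 1.0 kcal/mol.

The chloro member's barrier stands at 14.0 kcal/mol and the 3-furyl member's at 16.5 kcal/mol in the gas phase; between the two lies a gap of 2.5 kcal/mol, the chloro member being the lower.

In a conductor-like polarizable continuum model of acetonitrile the barrier is 14.3 kcal/mol for the chloro member and 16.5 kcal/mol for the 3-furyl member: the chloro member has the lower barrier, by 2.2 kcal/mol.

Going from the gas phase to the conductor-like model of acetonitrile, the barrier of the chloro member moves by +0.3 kcal/mol, that of the 3-furyl member by 0.0 kcal/mol: the gap (the 3-furyl member's barrier less the chloro member's) goes from +2.5 kcal/mol to +2.2 kcal/mol and so moves by 0.3 kcal/mol.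

Taking the counted pairs of the class together, 119 pairs of 98 reactions, 0.4 kcal/mol is the median size of a barrier's move and 0.3 kcal/mol that of a gap's; eight of ten gaps move by 0.7 kcal/mol or less; of the 33 pairs with a called gap in the gas phase the order is the same in the conductor-like model of acetonitrile for 28, the other way round for none and too close to call for 5; the class's count takes in this pair too.

Turning to a further pair of the class, what the gap is in the gas phase serves as the estimate in the conductor-like model of acetonitrile, and eight of ten stay within 0.7 kcal/mol of that; against a gap's 0.3 kcal/mol, a barrier's own median move is 0.4 kcal/mol: more, but not twice as much; what is counted is what the change of medium does to a pair's gap, not the error of the continuum model.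

This pair's gap moves by 0.3 kcal/mol, within the allowance of 0.7 kcal/mol; the pair's order holds: the chloro member has the lower barrier in the gas phase and in the conductor-like model of acetonitrile.

How often such an estimate holds was counted on some computed cases of the class; for further cases it may hold less often.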